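Two bonds are at stake in `C/[CH:2]=[CH:6]/[CH2:11][O:10][c:1]1cc[c:3](-c2ncco2)[cH:5][cH:9]1>>C[C@H:2]([CH:6]=[CH2:11])[C@@H:9]1[C:1](=[O:10])C=C[C:3](c2ncco2)=[CH:5]1`: C9-C2 forms and O10-C11 breaks. What has to be known about the starting structure? O10 links C11, the methylene end of the butenyl chain, to the ring carbon C1. C2 carries the methyl group and is double-bonded to C6. C9 is the ring carbon next to C1, and C3, across the ring from C1, carries the oxazole ring.

What has to be known about the product? C9 keeps its hydrogen and now also holds the side chain through C2. C1-O10 rises to a double bond, C11-C6 rises to a double bond, and C6-C2 drops to a single bond. In the ring, C9-C1 and C9-C5 drop to single bonds, and C5-C3 rises to a double bond.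

As drawn, from left to right, this step is a Claisen-type [3,3]-sigmatropic rearrangement of an allyl vinyl or allyl aryl ether, sulfide or amine.

What stands between the two ends? The saddle point and the minima on both sides were optimised at B3LYP-D3(BJ)/def2-SVP. At the saddle point, six of the eight labelled atoms form the ring in which the bonds form and break, a bond that changes lies outside it, and the shape is a boat.

How high is that saddle point, and where does the product lie? How far do these numbers differ at two further levels, each a single point on those geometries? A convention comes before any number: energies are given in electronic energy at B3LYP-D3(BJ)/def2-SVP in the gas phase and a barrier is counted from the reactant at its lowest located minimum, unless something else is named.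

The calculation finds a 36.0 kcal/mol barrier above the reactant at its lowest located minimum, in electronic energy at B3LYP-D3(BJ)/def2-SVP in the gas phase. Between reactant and product lies a reaction energy of 14.0 kcal/mol between the reactant and the product, each at its lowest located minimum, in electronic energy at B3LYP-D3(BJ)/def2-SVP in the gas phase.

One level still yields only one value, and a sceptic asks for the next. That next level stands on the geometries already in hand. What does the saddle point come to there? The single points yield a 38.6 kcal/mol barrier above the reactant at its lowest located minimum, in electronic energy at PBE0-D3(BJ)/def2-TZVP//B3LYP-D3(BJ)/def2-SVP in the gas phase. How large is the shift against the geometry's own level? Going from B3LYP-D3(BJ)/def2-SVP to PBE0-D3(BJ)/def2-TZVP//B3LYP-D3(BJ)/def2-SVP, in electronic energy in the gas phase, raises the barrier, counted from the reactant at its lowest located minimum, by 2.6 kcal/mol. The two ends of the step come out with a reaction energy of 13.6 kcal/mol between the reactant and the product, each at its lowest located minimum, in electronic energy at PBE0-D3(BJ)/def2-TZVP//B3LYP-D3(BJ)/def2-SVP in the gas phase.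

One further level remains, on those geometries again. What does the saddle point come to there? This time the single points bring a 43.1 kcal/mol barrier above the reactant at its lowest located minimum, in electronic energy at ωB97M-V/def2-TZVP//B3LYP-D3(BJ)/def2-SVP in the gas phase. And the shift? Going from B3LYP-D3(BJ)/def2-SVP to ωB97M-V/def2-TZVP//B3LYP-D3(BJ)/def2-SVP, in electronic energy in the gas phase, raises the barrier, counted from the reactant at its lowest located minimum, by 7.1 kcal/mol. For the two ends of the step, the computed value is a reaction energy of 11.5 kcal/mol between the reactant and the product, each at its lowest located minimum, in electronic energy at ωB97M-V/def2-TZVP//B3LYP-D3(BJ)/def2-SVP in the gas phase.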